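What bonds change in the step `CC(=O)[N-:6]/[N+:2](C)=[N:8]/C.CO[C:5](C)=[CH2:3]>>CO[C@:5]1(C)[N:6](C(C)=O)[N:2](C)[N:8](C)[CH2:3]1`, what barrier do two kinds of calculation on one set of geometries give for it, and where does it stand among the steps of its class?

In the reactant `C/[N:8]=[N+:2](\C)[N-:6]C(C)=O` three nitrogen atoms stand in a chain, N6, N2 and N8, with N2 in the middle. N6, at one end of the chain, carries the formal negative charge and an acetyl group, whose carbonyl carbon is bonded directly to it. N2 carries the formal positive charge and a methyl group. N8, at the other end, carries a methyl group and is joined to N2 by the double bond N8-N2. The reactant `[CH2:3]=[C:5](C)OC` has one carbon-carbon double bond, C3-C5. C3 is a methylene end with two hydrogens. C5 carries a methyl group and a methoxy group, whose oxygen is bonded directly to it.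

The step drawn here, read from left to right, is a 1,3-dipolar cycloaddition of an azimine to an alkene.

Each end of the nitrogen chain meets one carbon of the alkene. N8, with its methyl group, pairs with the methylene end, and N8-C3 forms. N6, with its acetyl group, pairs with the carbon that bears the methyl and methoxy groups, and N6-C5 forms. N8-N2 drops to a single bond, and C3-C5 drops to a single bond. The product `CO[C@@:5]1(C)[CH2:3][N:8](C)[N:2](C)[N:6]1C(C)=O` is a five-membered ring of three nitrogen atoms and two carbon atoms, with no formal charge on any atom. N6 bears the acetyl group, N2 and N8 each bear a methyl group, and C5 is a stereocentre, bearing the methyl group, the methoxy group, N6 and C3.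

Barriers from the separated molecules, in electronic energy, in the gas phase, on geometries optimised at B3LYP-D3(BJ)/def2-SVP. This step's numbers are for its exo transition state. Endo and exo go by the alkene's methyl group here, and not by its ether group. The barrier of this step: 8.7 kcal/mol at B3LYP-D3(BJ)/def2-SVP; 15.6 kcal/mol at B3LYP-D3(BJ)/def2-TZVP; the move, +6.9 kcal/mol. The class's own record, 154 steps computed alike: a median move of +6.4 kcal/mol, eight of ten from +4.5 kcal/mol to +7.8 kcal/mol: this step lies inside that span. A next step of this class computed alike: its barrier at B3LYP-D3(BJ)/def2-SVP plus the class's median, give or take 1.9 kcal/mol, is what to expect at B3LYP-D3(BJ)/def2-TZVP: it held in eight of ten or more of these steps. Tried on this step: 15.1 kcal/mol expected, 15.6 kcal/mol found at B3LYP-D3(BJ)/def2-TZVP: off by 0.5 kcal/mol, inside the allowance.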